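The question is how the two molecules in `[CH2:5]=[CH:7][CH:4]=[O:2].Clc1ccc([CH:3]=[CH2:9])cc1>>Clc1ccc([C@@H:3]2[CH2:5][CH:7]=[CH:4][O:2][CH2:9]2)cc1` join: how high the barrier is, how long the two forming bonds are at the transition state, and where on the path that state stands.

The forecaster reasoned that the aryl ring would polarise the neighbouring double bond, with C3 as the site best able to carry positive charge and C9 as the nucleophilic end. The step drawn here, read from left to right, is a hetero-Diels-Alder reaction of a heterodiene with an alkene. Partner A is `[CH2:5]=[CH:7][CH:4]=[O:2]`, which bears O2, C4, C5 and C7, and partner B is `[CH2:9]=[CH:3]c1ccc(Cl)cc1`, which bears C3 and C9. In partner A the heavy atoms run C5, C7, C4, O2, with one double bond between C5 and C7 and another between C4 and O2. In partner B the aryl ring stands on C3, C3 is double-bonded to the terminal C9, and the ring carries chlorine para to C3. Two bonds form, C5-C3 and O2-C9. A ring of six atoms closes, made up of C3, C5, C7, C4, O2 and C9, and the aryl group stays on C3. In the drawn product C7-C4 rises to a double bond, while C5-C7, C4-O2 and C3-C9 each drop to a single bond.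

In the forecaster's view partner A would be electron-poor, with C5 as its most electrophilic site. The forecaster reasoned that C5-C3 should therefore form ahead of O2-C9. The oxygen end was thought to be reluctant to bond. The forecaster expected benzylic character to develop at C3 and to favour a fairly advanced C5-C3 bond; O2-C9 should lag well behind. It concluded that the overall position should be central, with the carbon-oxygen bond so far from formed and the carbon-carbon bond only moderately advanced.

The forecaster argued that a neutral, uncatalysed step of this kind should carry an intrinsic barrier of its own. It reasoned that the chlorine would dampen the donor ability of the alkene and would raise the barrier slightly. It thought that bringing two partners into one transition state should add a free-energy penalty on top of the electronic barrier. It expected to count that barrier from a loosely bound complex.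

Now the calculation. The optimised saddle point has a single imaginary frequency of 521i cm-1. Its reacting atoms form a ring of six atoms, and the transition state is endo. The forming carbon-carbon bond has a C5-C3 distance of 2.12 Å at the transition state. The forecast of 2.10 Å for C5-C3 is 0.02 Å shorter than the calculated value and counts as a hit. The forming carbon-oxygen bond shows an O2-C9 distance of 2.00 Å. The forecast of 2.70 Å for O2-C9 is 0.70 Å longer than the calculated value. At the product end of the path the ring has a C5-C3 distance of 1.55 Å at the product end of the path and an O2-C9 distance of 1.43 Å.

The charges are IAO charges and the bond orders are of Wiberg's kind, in the IAO basis, at B3LYP-D3(BJ)/def2-SVP. On that measure the transition state holds C5-C3 with a bond order of 0.42 at the transition state and O2-C9 with a bond order of 0.40. C5-C3 has covered 43% of the way to its product bond order, and O2-C9 has covered 42% of the way to its product bond order. The two forming bonds have made 42% of their change in bond order on average. The blind forecast that the transition state would be central holds: this is a central transition state. At the transition state, C5-C3 and O2-C9 are about equally far along. The forecast that O2-C9 would lag well behind C5-C3 does not hold. The path runs in one stage, and along the path C5-C3 and O2-C9 change together.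

Within partner A the transition state holds C7-C4 with a bond order of 1.39 at the transition state, C5-C7 with a bond order of 1.42 and C4-O2 with a bond order of 1.47. Within partner B it holds C3-C9 with a bond order of 1.40. Between the two partners, partner B has given up 0.14 e of charge at the transition state, and partner A has taken up 0.14 e of charge at the transition state. For the frontier orbitals, the gap from the HOMO of partner B to the LUMO of partner A at B3LYP-D3(BJ)/def2-SVP, 4.2 eV, is smaller than the gap from the HOMO of partner A to the LUMO of partner B at B3LYP-D3(BJ)/def2-SVP, 5.8 eV.

What remains is the energy. Unless something else is named, barriers are counted from the complex of the two partners and given in free energy (harmonic, 1 atm), in the gas phase, at ωB97M-V/def2-TZVP//B3LYP-D3(BJ)/def2-SVP. Reaching the transition-state shapes has its price for each partner: the electronic distortion energy of partner A at B3LYP-D3(BJ)/def2-SVP in the gas phase, 18.5 kcal/mol, is larger than that of partner B, 11.4 kcal/mol. The two distorted partners then meet with an electronic interaction energy of -11.9 kcal/mol between the two distorted partners at the transition state at B3LYP-D3(BJ)/def2-SVP in the gas phase. The step as a whole comes with a reaction energy of -15.7 kcal/mol at ωB97M-V/def2-TZVP//B3LYP-D3(BJ)/def2-SVP in the gas phase, in free energy (harmonic, 1 atm), between the minima at the two ends of the path. For the climb itself, on the geometries optimised at B3LYP-D3(BJ)/def2-SVP, the saddle point's and those of the minima on both sides, the barrier in free energy (harmonic, 1 atm) above the complex of the two partners in the gas phase comes to 28.5 kcal/mol at B3LYP-D3(BJ)/def2-SVP, 30.4 kcal/mol at M06-2X/6-31G(d), 25.9 kcal/mol at PBE0-D3(BJ)/def2-SVP, 33.8 kcal/mol at ωB97X-D/6-311+G(d,p) and 33.0 kcal/mol at ωB97M-V/def2-TZVP. The blind forecast of 28.0 kcal/mol for the barrier in free energy (harmonic, 1 atm) above the complex of the two partners at ωB97M-V/def2-TZVP//B3LYP-D3(BJ)/def2-SVP in the gas phase lies 5.0 kcal/mol under the calculated value.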